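The question: given `N#CC[N:6]=[N+:1]=[N-:4].COC(OC)[C:8](C)=[CH2:7]>>COC(OC)[C@@:8]1(C)[N:4]=[N:1][N:6](CC#N)[CH2:7]1`, which bonds change, where on the path does the transition state lie, and how high is the barrier?

Two new bonds have to be made. N6-C7 forms between N6, the azide nitrogen that carries the cyanomethyl group, and C7, the methylene end of the alkene. N4-C8 forms between N4, the terminal nitrogen of the azide, and C8, the alkene carbon that carries a methyl group and the dimethoxymethyl group. No bond breaks as drawn. C7-C8 drops to a single bond, and N6-N1 drops to a single bond, while N1-N4 is drawn double on both sides of the arrow. The formal charges on N1 and N4 in the azide are gone in the drawn product, a neutral five-membered ring made up of N6, N1, N4, C8 and C7, joined in that sequence. C8 ends up with four different groups on it: the methyl group, the dimethoxymethyl group, N4 and C7. The cyano group and the two methoxy groups stand outside the ring, and the drawing changes no bond of theirs.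

The step drawn here, read from left to right, is a 1,3-dipolar cycloaddition of an azide to an alkene.

What stays open is how the energy runs on the way from one side of the arrow to the other. The setting, unless another is named: electronic energy, B3LYP-D3(BJ)/def2-SVP, the gas phase, with a barrier measured from the complex of the two partners. The bonds are followed by their lengths and their orders, and the bond orders are of Wiberg's kind, in the IAO basis and the charges are IAO charges. The path runs in one stage.

Where on the path does the transition state lie? The transition state is reached at 40% of the stretch of the path in which the bonds change. For N6-C7 and N4-C8 at that place, the point at 40% of the stretch of the path in which the bonds change has an electronic energy at B3LYP-D3(BJ)/def2-SVP in the gas phase of 19.4 kcal/mol above the complex of the two partners, with 2.17 Å for N6-C7 (bond order 0.32), 2.19 Å for N4-C8 (0.31).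

How high is the barrier? The calculation gives a barrier of 19.4 kcal/mol at B3LYP-D3(BJ)/def2-SVP in the gas phase, in electronic energy, above the complex of the two partners, and beside it stands a barrier of 23.6 kcal/mol at ωB97M-V/def2-TZVP//B3LYP-D3(BJ)/def2-SVP in the gas phase, in electronic energy, above the complex of the two partners.

How far has the making of the new bonds come at the transition state? The two forming bonds have made 33% of their change in bond order at the transition state, on average: by that measure (under 40% early, over 60% late) it is early; where it lies on the way, in per cent of the stretch, is another measure.

The atoms to look at next are again N6 and C7, N4 and C8: the point at 97% of the stretch of the path in which the bonds change has an electronic energy at B3LYP-D3(BJ)/def2-SVP in the gas phase of 13.6 kcal/mol below the complex of the two partners, with 1.57 Å for N6-C7 (bond order 0.91), 1.63 Å for N4-C8 (0.88). From the point at 97% of that stretch the energy has 9.4 kcal/mol yet to fall to the minimum at the product end of the path. The step comes out with a -23.0 kcal/mol reaction energy at B3LYP-D3(BJ)/def2-SVP in the gas phase, in electronic energy, between the minima at the two ends of the path.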